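What did the forecaster have to go on? Only the drawn structures: the two reactants `C/[CH:3]=[C:4](/C)N` and `C[CH2:6][CH:2]=O`, the product `C[CH:3]([C:4](C)(N)[CH:2]=O)[CH2:6]C`, and the list of bonds that change. No energy and no geometry of the saddle point lay before it.

What do the structures themselves say? C6-C3 forms and C2-C4 forms, while C6-C2 breaks. C4 carries the amino group and a methyl group, C2 is the formyl carbon, and C6 is the methylene carbon next to it. The reacting atoms C2, C6, C3 and C4 make up a ring of four atoms at the transition state.

How high did the forecaster think the barrier would be? The forecaster reasoned that a four-centre addition of a single bond to a double bond has an unfavourable orbital arrangement. It reasoned that a strong carbon-carbon single bond would have to be largely broken before the new bonds returned much energy. The forecaster argued that the amino group would make C3 the nucleophilic carbon, while the electrophilic formyl carbon was expected to go to C4. To the forecaster the amino group could therefore give no help through its natural polarity. On all this it expected a very high barrier.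

What geometry did it picture? The forecaster expected the breaking bond C6-C2 to be strongly stretched. It reasoned that the formyl carbon could bridge readily, so that C2-C4 should be the more developed of the two new bonds. The forecaster judged that one bond would be substantially broken, one partly formed and one distant, and it concluded that the transition state would be central.

The saddle point and the energies are the RGD1 data set's: electronic energies at B3LYP-D3/TZVP in the gas phase, each side as the set optimised it, each molecule on its own. The set assigned the saddle point to this reaction with a trained classifier and reports no path followed from it at a DFT level. Bond orders (Wiberg, IAO basis) and IAO charges are ours, at B3LYP-D3(BJ)/def2-SVP on the set's geometries.

How close has the formyl carbon come to C4? The optimised saddle point has a C2-C4 distance of 1.67 Å at the transition state. For this new bond, the forecast of 1.90 Å for C2-C4 came out 0.23 Å too long.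

How stretched is the bond that breaks? In the same structure there is a C6-C2 distance of 1.98 Å. The forecast of 2.20 Å for C6-C2 came out 0.22 Å too long. The other new contact appears as a C6-C3 distance of 2.35 Å.

How far has each bond changed at the saddle point? In shares of bond order, C2-C4 has made 74% of its change in bond order, and C6-C2 has made 50% of its change in bond order. For the remaining bond, C6-C3 has made 28% of its change in bond order. Over all of them, the three forming and breaking bonds have made 50% of their change in bond order on average. On the position of the saddle point: the blind forecast that the transition state would be central holds: the saddle point is central.

What are the energies? The balance between the two sides is a -11.8 kcal/mol reaction energy. For the way back the calculation has a 78.1 kcal/mol reverse barrier above the product. In the forward direction it finds a 66.3 kcal/mol barrier above the separate reactants. As to that height, the blind forecast of 90.0 kcal/mol for the barrier came out 23.7 kcal/mol too high.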